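Let us put the step on the board: `C1CC(/[CH:2]=[CH:5]/[CH2:8][S:6][C:3]#[N:1])C1>>C1CC([C@@H:2]([N:1]=[C:3]=[S:6])[CH:5]=[CH2:8])C1`. We begin with what sits on the reacting atoms. On the left, C8 is a methylene carbon carrying S6, and S6 carries the cyano group, with C3 triple-bonded to N1. C8 is joined to C5, C5 is double-bonded to C2, and C2 bears a four-membered carbon ring. On the right, C2 still bears that ring, and it now bears N1 as well. C3 stands between N1 and S6, and C5 and C8 make up a vinyl group.

So N1-C2 forms and S6-C8 breaks. C8-C5 rises to a double bond, C5-C2 drops to a single bond, N1-C3 drops to a double bond, and C3-S6 rises to a double bond. The step drawn here, read from left to right, is a [3,3]-sigmatropic rearrangement of an allylic cyanate or thiocyanate to an isocyanate or isothiocyanate. At the saddle point, the reacting atoms form a ring of six atoms.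

We have one set of structures to work from: the saddle point and the minima on both sides are optimised at B3LYP-D3(BJ)/def2-SVP, in the gas phase. Every other level is a single point on those structures. How high is the barrier at the level of the geometry? What does the dispersion term do to it? And what number does each other level give?

Energies are given in electronic energy at B3LYP-D3(BJ)/def2-SVP in the gas phase, unless something else is named, and a barrier is counted from the reactant at its lowest located minimum. For the step as drawn, the calculation gives a barrier of 16.3 kcal/mol in electronic energy above the reactant at its lowest located minimum at B3LYP-D3(BJ)/def2-SVP in the gas phase. Across the whole path we have a reaction energy of -10.7 kcal/mol in electronic energy between the reactant and the product, each at its lowest located minimum at B3LYP-D3(BJ)/def2-SVP in the gas phase.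

Now we strip the dispersion term from the energy. That leaves a barrier of 18.2 kcal/mol in electronic energy above the reactant at its lowest located minimum at B3LYP/def2-SVP//B3LYP-D3(BJ)/def2-SVP in the gas phase. At B3LYP-D3(BJ)/def2-SVP, in electronic energy, the D3(BJ) dispersion term lowers the barrier, counted from the reactant at its lowest located minimum, by 1.9 kcal/mol. The two ends of the path now stand at a reaction energy of -10.4 kcal/mol in electronic energy between the reactant and the product, each at its lowest located minimum at B3LYP/def2-SVP//B3LYP-D3(BJ)/def2-SVP in the gas phase.

Next we put the dispersion term back and change the basis set alone. Here we read a barrier of 17.2 kcal/mol in electronic energy above the reactant at its lowest located minimum at B3LYP-D3(BJ)/def2-TZVP//B3LYP-D3(BJ)/def2-SVP in the gas phase. For the two ends, this step has a reaction energy of -6.1 kcal/mol in electronic energy between the reactant and the product, each at its lowest located minimum at B3LYP-D3(BJ)/def2-TZVP//B3LYP-D3(BJ)/def2-SVP in the gas phase. From B3LYP-D3(BJ)/def2-SVP to B3LYP-D3(BJ)/def2-TZVP//B3LYP-D3(BJ)/def2-SVP the barrier, counted from the reactant at its lowest located minimum, moves by 0.9 kcal/mol, which counts as about the same; both barriers are in electronic energy in the gas phase.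

We turn to another functional, taken with two basis sets. The first pairing brings a barrier of 22.9 kcal/mol in electronic energy above the reactant at its lowest located minimum at M06-2X/6-311+G(d,p)//B3LYP-D3(BJ)/def2-SVP in the gas phase. Its two ends stand at a reaction energy of -5.7 kcal/mol in electronic energy between the reactant and the product, each at its lowest located minimum at M06-2X/6-311+G(d,p)//B3LYP-D3(BJ)/def2-SVP in the gas phase. From B3LYP-D3(BJ)/def2-SVP to M06-2X/6-311+G(d,p)//B3LYP-D3(BJ)/def2-SVP the barrier, counted from the reactant at its lowest located minimum, rises by 6.6 kcal/mol; both barriers are in electronic energy in the gas phase.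

On the second pairing we find a barrier of 23.9 kcal/mol in electronic energy above the reactant at its lowest located minimum at M06-2X/def2-TZVP//B3LYP-D3(BJ)/def2-SVP in the gas phase. The ends now show a reaction energy of -5.0 kcal/mol in electronic energy between the reactant and the product, each at its lowest located minimum at M06-2X/def2-TZVP//B3LYP-D3(BJ)/def2-SVP in the gas phase. From B3LYP-D3(BJ)/def2-SVP to M06-2X/def2-TZVP//B3LYP-D3(BJ)/def2-SVP the barrier, counted from the reactant at its lowest located minimum, rises by 7.6 kcal/mol; both barriers are in electronic energy in the gas phase.

One more functional remains, on the basis set of the geometry. We write down a barrier of 23.5 kcal/mol in electronic energy above the reactant at its lowest located minimum at ωB97X-D/def2-SVP//B3LYP-D3(BJ)/def2-SVP in the gas phase. Beside it goes a reaction energy of -11.1 kcal/mol in electronic energy between the reactant and the product, each at its lowest located minimum at ωB97X-D/def2-SVP//B3LYP-D3(BJ)/def2-SVP in the gas phase. From B3LYP-D3(BJ)/def2-SVP to ωB97X-D/def2-SVP//B3LYP-D3(BJ)/def2-SVP the barrier, counted from the reactant at its lowest located minimum, rises by 7.2 kcal/mol; both barriers are in electronic energy in the gas phase.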